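Which bonds change in the step `C[N@@+:9](c1cccnc1)([CH2:6][C:5]#[CH:4])[O-:8]>>C[N:9](c1cccnc1)[O:8][CH:4]=[C:5]=[CH2:6]`, and what sits at its reacting atoms? C4-O8 has to be made and C6-N9 has to be broken. As drawn, from left to right, this step is a [2,3] shift of propargylamine N-oxides to O-allenyl hydroxylamines. In the reactant N9 carries four substituents: a methyl group, a pyridine ring joined through the carbon meta to the ring nitrogen, O8, and the methylene carbon C6. N9 bears a formal positive charge, O8 bears a formal negative charge, and N9 is a stereocentre as drawn. C6 is bonded to C5, and C5 is triply bonded to C4, which carries one hydrogen at the end of the chain. The new bond joins O8 to this alkyne end, and C6 leaves N9. C5-C6, single in the reactant, rises to a double bond, and C4-C5, triple in the reactant, is double in the product. In the product N9 is neutral with three substituents, and O8 is neutral as well. C4, C5 and C6 form an allene, with one hydrogen on C4 and two on C6. As its zero a barrier has the reactant at its lowest located minimum; every barrier here is an electronic energy at B3LYP-D3(BJ)/def2-SVP; nothing was optimised in a solvent model: the gas-phase geometries are kept, and the energy in such a model is computed on them as they are. This step's barrier stands at 14.6 kcal/mol in a conductor-like polarizable continuum model of acetonitrile and at 13.8 kcal/mol in the SMD (solvation model based on density) continuum model of acetonitrile, a shift of -0.8 kcal/mol with the change of model. Taking the 36 counted steps of the class together, eight of ten shifts lie from -1.7 kcal/mol to -0.8 kcal/mol, around a median of -1.1 kcal/mol; this step belongs to those counted and lies at the upper edge of that span. When a further step of the class is taken up, the estimate of the barrier in the SMD model of acetonitrile is the value in the conductor-like model of acetonitrile less 1.1 kcal/mol, the margin being 0.6 kcal/mol, the farthest that the span runs from its median; no error of a continuum model is in that margin, only the spread of the shift; more than half of the median shift is margin here (0.6 kcal/mol of 1.1 kcal/mol): the direction carries to a further step, the size much less so. This step's barrier by the rule is 14.6 kcal/mol less 1.1 kcal/mol, which is 13.5 kcal/mol; in the SMD model of acetonitrile the calculation finds 13.8 kcal/mol, a distance of 0.3 kcal/mol, inside the margin; the barrier in the conductor-like model of acetonitrile, left as it is, lies 0.8 kcal/mol from the value computed in the SMD model of acetonitrile. On the same geometries the more reliable ωB97M-V/def2-TZVP puts this step's gas-phase barrier 10.0 kcal/mol higher than B3LYP-D3(BJ)/def2-SVP does.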